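The bonds to be made and broken are read from the reaction as drawn: `Fc1c(F)c(F)c([C:5]2=[CH:11][C@@H:9]3[CH:8]=[CH:3][C@H:6]2[CH2:10][CH2:4]3)c(F)c1F>>Fc1c(F)c(F)c(-[c:5]2[cH:11][cH:9][cH:8][cH:3][cH:6]2)c(F)c1F.[CH2:10]=[CH2:4]`. As drawn, from left to right, this step is a retro-Diels-Alder loss of an alkene from a bicyclooctadiene to an arene. C9-C4 and C6-C10 break, and no bond is made between carbons that are unbonded in the reactant. The reactant is a bicyclic diene in which three bridges join the bridgehead carbons C6 and C9, each of which bears one hydrogen. C6 is bonded to C5, C3 and C10; C9 is bonded to C11, C8 and C4. One bridge consists of C5 and C11, joined by a double bond, and a second consists of C3 and C8, also joined by a double bond. The third consists of the two methylene carbons C10 and C4. Each ring of the bicycle has six members. C11, C3 and C8 each bear one hydrogen, and C5 bears a phenyl ring with fluorine on all five of its open positions. One product is a biaryl: C5, C11, C9, C8, C3 and C6 make up a new benzene ring, bonded through C5 to the pentafluorophenyl ring. The other product is ethene, in which C10-C4 rises to a double bond. C9-C11, C9-C8, C5-C6 and C6-C3 are single bonds in the reactant and gain double-bond character in the new ring. C11-C5 and C3-C8, drawn double in the reactant, are ring bonds of the arene in the product.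

Each barrier stands above the reactant at its lowest located minimum; every barrier here is an electronic energy at B3LYP-D3(BJ)/def2-SVP; every structure stays as optimised in the gas phase; a solvent model changes the energy alone. In the gas phase this step's barrier is 29.7 kcal/mol; in a conductor-like polarizable continuum model of acetonitrile it is 29.0 kcal/mol: a change of -0.7 kcal/mol. In the class as counted, 158 steps, the median of the shifts is -0.7 kcal/mol, and -1.2 kcal/mol to -0.1 kcal/mol is the span of eight in ten; this step belongs to those counted and lies within that span. Where a further step of this class comes in, the barrier in the gas phase less 0.7 kcal/mol serves as the estimate of the one in the conductor-like model of acetonitrile; the margin that goes with the estimate is 0.6 kcal/mol (so far does the span reach from its median); the margin is on the shift alone, not on how true the continuum model is; the margin of this class is larger than half of its median shift (0.6 kcal/mol against 0.7 kcal/mol): in eight of ten counted steps the barrier shifts the same way, by -1.2 kcal/mol at one end and -0.1 kcal/mol at the other. For the step at hand, 29.7 kcal/mol less 0.7 kcal/mol gives 29.0 kcal/mol, the very value computed in the conductor-like model of acetonitrile, to the tenth; the barrier in the gas phase, left as it is, lies 0.7 kcal/mol from the value computed in the conductor-like model of acetonitrile.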